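What exactly is being asked of this molecule can be read from the drawing: `C[CH2:7]\[CH:5]=[CH:8]/[CH:11]=[CH:4]\[CH:2]=[CH:1]\C(F)(F)F>>C\[CH:7]=[CH:5]/[CH:8]=[CH:11]\[CH:4]=[CH:2]/[CH2:1]C(F)(F)F`. The forecaster thought of a conjugated triene with a hydrogen about to travel along it. It reasoned that the hydrogen would move over the seven atoms of the chain C7, C5, C8, C11, C4, C2, C1.

The drawing has H7 on C7, which also carries the methyl group, and it has the trifluoromethyl group on C1. H7-C7 breaks and H7-C1 forms. C7-C5, C8-C11 and C4-C2 rise to double bonds, and C5-C8, C11-C4 and C2-C1 drop to single bonds. As drawn, from left to right, this step is a [1,7]-sigmatropic hydrogen shift.

What should such a shift look like at its highest point? The forecaster reasoned that the two chain ends would share the hydrogen in a roughly symmetric way. It argued that an open chain of this length could coil readily, so the shift should be reasonably easy. And what of the two substituents? The forecaster thought that the methyl group would stabilize the partial positive character left on C7, and it thought that the trifluoromethyl group would stabilize negative character arriving at C1. Both effects should lower the barrier a little below that of an unsubstituted triene. The forecaster expected the step to run mildly downhill, and it expected the transition state near the middle of the path. The forming bond should be slightly longer than the breaking one. The forecaster concluded that the transition state would be central, and it guessed a barrier and a length for each of the two partial bonds.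

Each of those claims can now be tested, and the height of the climb is the obvious place to start. The level is M06-2X/def2-TZVP//B3LYP-D3(BJ)/def2-SVP in the gas phase and the energies are given in electronic energy, unless something else is named; a barrier is counted from the reactant at its lowest located minimum. Does the height depend on the method chosen? The barrier in electronic energy above the reactant at its lowest located minimum in the gas phase, always with the saddle point and the minima on both sides as optimised at B3LYP-D3(BJ)/def2-SVP, comes to 21.1 kcal/mol at B3LYP-D3(BJ)/def2-SVP, 24.7 kcal/mol at M06-2X/6-311+G(d,p), 21.8 kcal/mol at PBE0-D3(BJ)/def2-TZVP, 22.3 kcal/mol at ωB97X-D/def2-SVP and 25.8 kcal/mol at M06-2X/def2-TZVP. The blind forecast of 27.0 kcal/mol for the barrier in electronic energy above the reactant at its lowest located minimum at M06-2X/def2-TZVP//B3LYP-D3(BJ)/def2-SVP in the gas phase lies 1.2 kcal/mol over the calculated value and counts as a hit.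

What does a continuum solvent do to that climb? Going from the gas phase to the SMD (solvation model based on density) continuum model of acetonitrile at B3LYP-D3(BJ)/def2-SVP, in electronic energy, moves the barrier, counted from the reactant at its lowest located minimum, by 1.0 kcal/mol, which counts as about the same. For the second solvent, going from the gas phase to the SMD (solvation model based on density) continuum model of toluene at B3LYP-D3(BJ)/def2-SVP, in electronic energy, moves the barrier, counted from the reactant at its lowest located minimum, by 0.8 kcal/mol, which counts as about the same. And what separates the two ends of the step? The calculation gives a reaction energy of -2.1 kcal/mol in electronic energy between the separate, relaxed molecules of the two sides at M06-2X/def2-TZVP//B3LYP-D3(BJ)/def2-SVP in the gas phase.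

Next come the distances, and a sceptic wants the ordinary bonds for reference. The optimised minima have H7-C7 measuring 1.11 Å at the reactant end of the path and H7-C1 measuring 1.11 Å at the product end of the path. How far has the departing bond stretched at the saddle point? The optimised structure has H7-C7 measuring 1.34 Å at the transition state. The forecast of 1.41 Å for H7-C7 is 0.07 Å longer than the calculated value and counts as a hit. The arriving bond needs the same test, and the calculation has H7-C1 measuring 1.40 Å. The forecast of 1.47 Å for H7-C1 is 0.07 Å longer than the calculated value and counts as a hit. Does the hydrogen stand nearer to one carbon? H7-C7 at the transition state, 1.34 Å, is shorter than H7-C1, 1.40 Å.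

Distances say where the atoms stand, and a further question is how much bonding each link holds. The charges are IAO charges and the bond orders are of Wiberg's kind, in the IAO basis, at B3LYP-D3(BJ)/def2-SVP. The saddle point carries a bond order of 0.47 for H7-C7 at the transition state and a bond order of 0.42 for H7-C1. What is happening along the chain meanwhile? The bonds there show a bond order of 1.28 for C7-C5, a bond order of 1.37 for C8-C11 and a bond order of 1.41 for C4-C2. Beside them stand a bond order of 1.51 for C5-C8, a bond order of 1.46 for C11-C4 and a bond order of 1.35 for C2-C1.

How much of the journey have the two bonds to hydrogen made? H7-C7 has covered 48% of the way to its product bond order, and H7-C1 has covered 45% of the way to its product bond order. The two forming and breaking bonds have made 47% of their change in bond order on average, with a synchronicity of 0.97 at the transition state. At the transition state, H7-C7 and H7-C1 are about equally far along. How many stages has the path? The path runs in one stage. As to the place of the saddle point on the path, the blind forecast that the transition state would be central holds: this is a central transition state.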